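Which bonds have to be made and broken in `C[C:6](=[O:8])[CH:5]=[C:3]=[O:9].C1COC([CH:10]=[O:7])O1>>C[C:6]1=[CH:5][C:3](=[O:9])[O:7][C@@H:10](C2OCCO2)[O:8]1`, and what do I allow for when I quote its barrier?

As drawn, from left to right, this step is a [4+2] cycloaddition of an alpha-oxoketene with a carbonyl compound to a 1,3-dioxin-4-one.

Start with the bonds. Two have to be made: O8-C10 forms, and C3-O7 forms. No bond breaks outright, and the other changes are changes of order. O8-C6 drops to a single bond, C5-C3 drops to a single bond, C10-O7 drops to a single bond, and C6-C5 rises to a double bond.

Now look at what carries these atoms. The first molecule, `C[C:6](=[O:8])[CH:5]=[C:3]=[O:9]`, is a chain of four carbons: a methyl group on C6, which carries O8 as a ketone oxygen; then C5, which bears one hydrogen; then C3, the ketene carbon, doubly bonded to C5 and to O9. The second molecule, `[O:7]=[CH:10]C1OCCO1`, is an aldehyde. Its C10 bears O7 as the carbonyl oxygen, one hydrogen, and a five-membered ring of three carbons and two oxygens, attached through the ring carbon that stands between those two oxygens. The four atoms O8, C6, C5 and C3 make up the stretch of the ketene that the two aldehyde atoms C10 and O7 bridge.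

The product, `C[C:6]1=[CH:5][C:3](=[O:9])[O:7][C@@H:10](C2OCCO2)[O:8]1`, has one new six-membered ring, made of O8, C6, C5, C3, O7 and C10. In it C10 bears two ring oxygens, one hydrogen and the five-membered ring, and is drawn as a stereocentre; C6 keeps the methyl group, C5 its hydrogen, and C3 carries O9 as a carbonyl oxygen outside the new ring.

Gas phase, electronic energies, barriers from the complex of the two partners; the geometries come from B3LYP-D3(BJ)/def2-SVP.

Counted from the separated molecules this step's barrier at M06-2X/def2-TZVP is 2.9 kcal/mol: the two first bind to a complex 6.1 kcal/mol below them, and it is from that complex that the climb to the saddle point starts; so the barriers here count from it.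

-0.9 kcal/mol: by so much this step's barrier moves from M06-2X/def2-TZVP, 9.0 kcal/mol, to ωB97M-V/def2-TZVP, 8.1 kcal/mol.

The class's own record, 248 steps computed alike: a median move of -1.1 kcal/mol, eight of ten from -1.5 kcal/mol to -0.7 kcal/mol: this step lies inside that span.

A next step of this class computed alike: its barrier at M06-2X/def2-TZVP plus the class's median, give or take 0.4 kcal/mol, is what to expect at ωB97M-V/def2-TZVP: it held in eight of ten or more of these steps.

This step's own sum, 7.9 kcal/mol, misses its barrier at ωB97M-V/def2-TZVP by 0.2 kcal/mol: within the allowance; taken as it is, the barrier at M06-2X/def2-TZVP misses that at ωB97M-V/def2-TZVP by 0.9 kcal/mol; this step is itself among the 248 steps counted.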